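`C[CH:3]([NH:7][CH:6](N)N)[CH3:1]`

Start from what sits at the reacting atoms: C6 bears two amino groups and the hydrogen H6, and its neighbour N7 bears a hydrogen and an isopropyl group, whose methine carbon is C3 and one of whose two methyl carbons is C1. The step as drawn: `C[CH:3]([NH:7][CH:6](N)N)[CH3:1]>>C/[CH:3]=[NH+:7]/[C-:6](N)N.[CH4:1]`. A carbon-hydrogen bond forms, a carbon-carbon bond breaks, a carbon-hydrogen bond breaks and a carbon-nitrogen single bond becomes a double bond: this step and the other members of its class, steps that start from one molecule, taken from two public data sets and computed anew, share this pattern of bonds. Membership goes by the changing bonds and by which of them share an atom, not by what else the molecule bears; the largest member has 9 non-hydrogen atoms. On the left stands one molecule with no formal charge anywhere, and on the right stand two molecules. C6, N7 and C3 make up the chain of the reactant, with H6 and C1 attached at its two ends. C6-H6 breaks, C3-C1 breaks and C1-H6 forms in the same step. C1 takes H6 as its fourth hydrogen, and that product, `[CH4:1]`, is methane. At the saddle point C1, H6, C6, N7 and C3 form a ring of five atoms. The other product is `C/[CH:3]=[NH+:7]/[C-:6](N)N`. What is new in it is at C3-N7, which rises to a double bond, and C3 now bears one hydrogen and the remaining methyl group. N7 now carries a formal positive charge beside its hydrogen, and C6, with no hydrogen left, carries a formal negative charge beside its two amino groups. Measured from the minimum at the reactant end of the path, the two barriers share one level, B3LYP-D3(BJ)/def2-SVP in the gas phase, which also gave geometries and harmonic frequencies; in this class one molecule passes through the saddle point. A barrier with zero-point energy is the electronic barrier plus the change in the energy that vibrations retain at absolute zero. This step's barrier: 75.9 kcal/mol in electronic energy, 69.5 kcal/mol with zero-point energy; the correction is -6.4 kcal/mol. -5.7 kcal/mol is the median correction over 38 of the class's steps, and -6.3 kcal/mol to -3.9 kcal/mol holds four in five of them; the step told here lies under that range. Taking 5.7 kcal/mol off the electronic barrier of each of these steps gave the one with zero-point energy to within 1.8 kcal/mol in at least four cases in five: the margin to keep. On this step the rule predicts 70.2 kcal/mol, the calculation finds 69.5 kcal/mol, 0.7 kcal/mol away, inside the margin; the margin is the greater distance from the median to an end of the range, so a step past the end nearer the median may still fall inside it.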